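Question: for the rearrangement `CN[C:5](=O)[CH:4]=[O:3]>>CN[C:5](=O)[O+:3]=[CH-:4]`, describe the step from its structures and state how high the barrier is at each level applied to it.

Answer. In the reactant `CN[C:5](=O)[CH:4]=[O:3]` the carbon C5 belongs to an amide group: it carries its own carbonyl oxygen and a nitrogen that bears a methyl group. Its remaining bond goes to C4, the carbon of an aldehyde group, which holds one hydrogen and is doubly bonded to O3. In the product `CN[C:5](=O)[O+:3]=[CH-:4]` the amide carbon is attached to O3, and C4 sits at the end of the chain, bonded to O3 and its hydrogen alone. The drawing places a positive formal charge on O3 and a negative one on C4. Reading the two structures against each other, C5-O3 forms and C5-C4 breaks. The amide group thus moves from the carbon of the aldehyde to its oxygen, and the methylamino part and the amide oxygen keep their places on C5. At the saddle point the reacting atoms C5, C4 and O3 form a ring of three atoms.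

What does this migration cost, and where does the product lie against the reactant? How does the answer depend on the level chosen? A convention is needed for the numbers: energies are given in electronic energy at B3LYP-D3(BJ)/def2-SVP in the gas phase, unless something else is named, and a barrier is counted from the minimum at the reactant end of the path. The geometries were optimised at B3LYP-D3(BJ)/def2-SVP, and for the climb to the saddle point the calculation finds a barrier of 84.4 kcal/mol in electronic energy above the minimum at the reactant end of the path at B3LYP-D3(BJ)/def2-SVP in the gas phase. The product end of the path comes with a reaction energy of 56.8 kcal/mol in electronic energy between the minima at the two ends of the path at B3LYP-D3(BJ)/def2-SVP in the gas phase.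

Next the same name without the dispersion term, as single points. Here the result is a barrier of 83.9 kcal/mol in electronic energy above the minimum at the reactant end of the path at B3LYP/def2-SVP//B3LYP-D3(BJ)/def2-SVP in the gas phase, and going from B3LYP-D3(BJ)/def2-SVP to B3LYP/def2-SVP//B3LYP-D3(BJ)/def2-SVP, in electronic energy in the gas phase, moves the barrier, counted from the minimum at the reactant end of the path, by 0.5 kcal/mol, which counts as about the same. The product is placed by a reaction energy of 56.6 kcal/mol in electronic energy between the minima at the two ends of the path at B3LYP/def2-SVP//B3LYP-D3(BJ)/def2-SVP in the gas phase.

The remaining level yields a barrier of 82.1 kcal/mol in electronic energy above the minimum at the reactant end of the path at M06-2X/def2-TZVP//B3LYP-D3(BJ)/def2-SVP in the gas phase, beside a reaction energy of 54.9 kcal/mol in electronic energy between the minima at the two ends of the path at M06-2X/def2-TZVP//B3LYP-D3(BJ)/def2-SVP in the gas phase. As for the shift, going from B3LYP-D3(BJ)/def2-SVP to M06-2X/def2-TZVP//B3LYP-D3(BJ)/def2-SVP, in electronic energy in the gas phase, lowers the barrier, counted from the minimum at the reactant end of the path, by 2.3 kcal/mol.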